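`C=C(C)[C:3]1([C:2](=C)C)[O:7][CH:1]1N`

A ring of four atoms, C1, C2, C3 and O7, is where the bonds change at the saddle point of `C=C(C)[C:3]1([C:2](=C)C)[O:7][CH:1]1N>>C=C(C)[C:3](=[O:7])[CH:1](N)[C:2](=C)C`. What do the drawn structures themselves say? In the reactant C1, C3 and O7 close a three-membered ring; C3 carries two isopropenyl groups, and C1 carries an amino group and a hydrogen. In the product that ring is gone: C3 is a ketone carbon, and one isopropenyl group, attached through C2, stands on C1. What has to change for that? C1-C2 forms, C3-C2 breaks, C1-O7 breaks, and C3-O7 rises to a double bond. So the isopropenyl group passes from C3 to C1 while the ring opens.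

Two things remain to be known. How high is the saddle point above the reactant, and how much does that number depend on the level of theory?

The saddle point and the minima on both sides were optimised at B3LYP-D3(BJ)/def2-SVP; each further level here is a single point on those geometries. What follows is electronic energy at B3LYP-D3(BJ)/def2-SVP in the gas phase wherever nothing else is named, with each barrier counted from the minimum at the reactant end of the path.

What does the climb from the three-membered ring cost? The calculation gives a barrier of 40.6 kcal/mol in electronic energy above the minimum at the reactant end of the path at B3LYP-D3(BJ)/def2-SVP in the gas phase. The step as a whole carries a reaction energy of -14.4 kcal/mol in electronic energy between the minima at the two ends of the path at B3LYP-D3(BJ)/def2-SVP in the gas phase.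

A sceptic does not stop at one level. Take B3LYP/def2-SVP next. Its single point yields a barrier of 42.1 kcal/mol in electronic energy above the minimum at the reactant end of the path at B3LYP/def2-SVP//B3LYP-D3(BJ)/def2-SVP in the gas phase. For the whole step there is a reaction energy of -14.3 kcal/mol in electronic energy between the minima at the two ends of the path at B3LYP/def2-SVP//B3LYP-D3(BJ)/def2-SVP in the gas phase. What is the difference for the barrier? Set against B3LYP-D3(BJ)/def2-SVP, B3LYP/def2-SVP//B3LYP-D3(BJ)/def2-SVP raises the barrier, counted from the minimum at the reactant end of the path, by 1.5 kcal/mol, both in electronic energy in the gas phase.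

Now M06-2X/def2-TZVP, again on those geometries. What does the saddle point cost here? The answer is a barrier of 44.7 kcal/mol in electronic energy above the minimum at the reactant end of the path at M06-2X/def2-TZVP//B3LYP-D3(BJ)/def2-SVP in the gas phase. The two ends of the path stand apart by a reaction energy of -9.7 kcal/mol in electronic energy between the minima at the two ends of the path at M06-2X/def2-TZVP//B3LYP-D3(BJ)/def2-SVP in the gas phase. And the difference for the barrier? Set against B3LYP-D3(BJ)/def2-SVP, M06-2X/def2-TZVP//B3LYP-D3(BJ)/def2-SVP raises the barrier, counted from the minimum at the reactant end of the path, by 4.1 kcal/mol, both in electronic energy in the gas phase.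

One level remains. What does it give for the same two questions? The saddle point comes out with a barrier of 43.2 kcal/mol in electronic energy above the minimum at the reactant end of the path at ωB97M-V/def2-TZVP//B3LYP-D3(BJ)/def2-SVP in the gas phase. The whole step carries a reaction energy of -11.2 kcal/mol in electronic energy between the minima at the two ends of the path at ωB97M-V/def2-TZVP//B3LYP-D3(BJ)/def2-SVP in the gas phase. The last difference to ask for is that of the barrier. Set against B3LYP-D3(BJ)/def2-SVP, ωB97M-V/def2-TZVP//B3LYP-D3(BJ)/def2-SVP raises the barrier, counted from the minimum at the reactant end of the path, by 2.7 kcal/mol, both in electronic energy in the gas phase.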